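As drawn, the diazo compound `CC[C:7](C)=[N+:5]=[N-:8]` carries an ethyl and a methyl group on C7, which is joined through N5 to the terminal N8. In the enol ether `[CH2:2]=[CH:1]OC`, the methoxy group sits on C1, and C2 is an unsubstituted methylene end. Two bonds form, C7-C2 and N8-C1, and the reacting atoms make a ring of five atoms at the transition state; the product is `CC[C@@]1(C)C[C@H](OC)N=N1`.

From these structures the forecaster reasoned that the methoxy group pushes electron density onto C2, so that C2 would seek C7 and C1 would pair with N8. The forecaster judged that the two alkyl groups make the dipole nucleophilic while the alkene is electron rich as well, so that the frontier interaction should help only to a limited degree. A barrier above that of an electron-poor alkene was therefore expected. For the reaction energy, the forecaster argued that two pi bonds are exchanged for two sigma bonds, and that a dialkyl diazo compound should start high in energy.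

On conventions, what follows is electronic energy at ωB97M-V/def2-TZVP on geometries from B3LYP-D3(BJ)/def2-SVP in the gas phase wherever nothing else is named, with each barrier counted from the separated molecules. For the height of the saddle point, the blind forecast of 15.0 kcal/mol for the barrier in electronic energy above the separated molecules at ωB97M-V/def2-TZVP//B3LYP-D3(BJ)/def2-SVP in the gas phase lies 0.5 kcal/mol under the calculated value and counts as a hit. Regarding the balance of the two sides, the blind forecast of -40.0 kcal/mol for the reaction energy in electronic energy between the separate, relaxed molecules of the two sides at ωB97M-V/def2-TZVP//B3LYP-D3(BJ)/def2-SVP in the gas phase lies 2.0 kcal/mol over the calculated value and counts as a hit.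

The same saddle point can be quoted in other kinds of energy. With vibrations included, going from electronic energy to electronic energy with zero-point energy at B3LYP-D3(BJ)/def2-SVP in the gas phase moves the barrier, counted from the separated molecules, by 1.0 kcal/mol, which counts as about the same, and going from electronic energy to enthalpy at B3LYP-D3(BJ)/def2-SVP in the gas phase moves the barrier, counted from the separated molecules, by 0.3 kcal/mol, which counts as about the same. The free energy is a different matter: going from electronic energy to free energy (harmonic, 1 atm) at B3LYP-D3(BJ)/def2-SVP in the gas phase raises the barrier, counted from the separated molecules, by 13.7 kcal/mol. With the alternative handling of low modes, going from electronic energy to free energy (low modes after Grimme, 1 atm) at B3LYP-D3(BJ)/def2-SVP in the gas phase raises the barrier, counted from the separated molecules, by 14.1 kcal/mol. The standard state of a free energy for a dissolved species refers each species to unit molar concentration and not to the pressure of an ideal gas. On that footing the calculation yields a barrier in free energy (harmonic, 1 M) above the separated molecules at ωB97M-V/def2-TZVP//B3LYP-D3(BJ)/def2-SVP in the gas phase that comes to 27.3 kcal/mol.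

Turning to the level of theory, the barrier in electronic energy above the separated molecules in the gas phase, always with the saddle point and the minima on both sides as optimised at B3LYP-D3(BJ)/def2-SVP, comes to 11.9 kcal/mol at B3LYP-D3(BJ)/def2-SVP, 14.8 kcal/mol at M06-2X/6-311+G(d,p), 14.1 kcal/mol at M06-2X/6-31G(d), 17.4 kcal/mol at M06-2X/def2-TZVP and 15.5 kcal/mol at ωB97M-V/def2-TZVP. Against the geometry's own level, going from B3LYP-D3(BJ)/def2-SVP to M06-2X/def2-TZVP//B3LYP-D3(BJ)/def2-SVP, in electronic energy in the gas phase, raises the barrier, counted from the separated molecules, by 5.5 kcal/mol. Continuum solvents come last: going from the gas phase to the SMD (solvation model based on density) continuum model of acetonitrile at B3LYP-D3(BJ)/def2-SVP, in electronic energy, moves the barrier, counted from the separated molecules, by 0.6 kcal/mol, which counts as about the same, and going from the gas phase to the SMD (solvation model based on density) continuum model of toluene at B3LYP-D3(BJ)/def2-SVP, in electronic energy, moves the barrier, counted from the separated molecules, by 0.4 kcal/mol, which counts as about the same.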